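The question: how high is the barrier of this step, and what do the same optimised structures give at other levels of theory? The reaction is `C[N+:6](=[CH2:3])[N-:9]C(=O)C(F)(F)F.C[C:2]#[C:5]c1ccoc1>>C[N:6]1[CH2:3][C:2](C)=[C:5](c2ccoc2)[N:9]1C(=O)C(F)(F)F`. On the left, C3 is a methylene end, doubly bonded to N6. N6 bears a methyl group and a formal positive charge, and N9 bears a formal negative charge and the trifluoroacetyl group. C3, N6 and N9 make up a chain of three atoms. In the alkyne, C2 carries a methyl group and C5 carries a furan ring.

Two bonds form, C3-C2 and N9-C5: the methylene end meets the carbon with the methyl group, and N9 meets the carbon with the furan ring. C3-N6 drops to a single bond. C2-C5 is drawn as a triple bond on the left and as a double bond on the right. N6 gains no new bond partner. Each substituent stays on its atom, and the product is a five-membered ring with its two nitrogens adjacent. The step drawn here, read from left to right, is a 1,3-dipolar cycloaddition of an azomethine imine to an alkyne.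

The saddle point and the minima on both sides were optimised at B3LYP-D3(BJ)/def2-SVP, and every other level named below is a single point on those geometries. Two questions stand open. How high is the barrier at each level, and what is the reaction energy there? How large is each shift against the level of the optimisation?

Unless something else is named, an energy here is an electronic energy at B3LYP-D3(BJ)/def2-SVP in the gas phase and a barrier is counted from the separated molecules. For the step on its own optimised structures, the calculation has a 7.4 kcal/mol barrier at B3LYP-D3(BJ)/def2-SVP in the gas phase, in electronic energy, above the separated molecules. Between the two sides of the reaction stands a -57.3 kcal/mol reaction energy at B3LYP-D3(BJ)/def2-SVP in the gas phase, in electronic energy, between the separate, relaxed molecules of the two sides.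

Begin with the level that shares its stem with the level of the optimisation, B3LYP/6-31G(d). Its single points give a 15.6 kcal/mol barrier at B3LYP/6-31G(d)//B3LYP-D3(BJ)/def2-SVP in the gas phase, in electronic energy, above the separated molecules. For the minima they give a -47.0 kcal/mol reaction energy at B3LYP/6-31G(d)//B3LYP-D3(BJ)/def2-SVP in the gas phase, in electronic energy, between the separate, relaxed molecules of the two sides. Set against B3LYP-D3(BJ)/def2-SVP, B3LYP/6-31G(d)//B3LYP-D3(BJ)/def2-SVP raises the barrier, counted from the separated molecules, by 8.2 kcal/mol; both barriers are in electronic energy in the gas phase.

The basis set of the optimisation returns in ωB97X-D/def2-SVP. The saddle point now stands at an 11.8 kcal/mol barrier at ωB97X-D/def2-SVP//B3LYP-D3(BJ)/def2-SVP in the gas phase, in electronic energy, above the separated molecules. The two sides of the reaction come to a -63.7 kcal/mol reaction energy at ωB97X-D/def2-SVP//B3LYP-D3(BJ)/def2-SVP in the gas phase, in electronic energy, between the separate, relaxed molecules of the two sides. Set against B3LYP-D3(BJ)/def2-SVP, ωB97X-D/def2-SVP//B3LYP-D3(BJ)/def2-SVP raises the barrier, counted from the separated molecules, by 4.4 kcal/mol; both barriers are in electronic energy in the gas phase.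

A second level of that family of names is ωB97M-V/def2-TZVP. On the same structures the calculation has a 14.6 kcal/mol barrier at ωB97M-V/def2-TZVP//B3LYP-D3(BJ)/def2-SVP in the gas phase, in electronic energy, above the separated molecules. The minima on both sides give a -56.6 kcal/mol reaction energy at ωB97M-V/def2-TZVP//B3LYP-D3(BJ)/def2-SVP in the gas phase, in electronic energy, between the separate, relaxed molecules of the two sides. Set against B3LYP-D3(BJ)/def2-SVP, ωB97M-V/def2-TZVP//B3LYP-D3(BJ)/def2-SVP raises the barrier, counted from the separated molecules, by 7.2 kcal/mol; both barriers are in electronic energy in the gas phase.

There remains M06-2X/6-311+G(d,p). Its single point on the saddle point gives a 13.0 kcal/mol barrier at M06-2X/6-311+G(d,p)//B3LYP-D3(BJ)/def2-SVP in the gas phase, in electronic energy, above the separated molecules. Its single points on the minima give a -54.7 kcal/mol reaction energy at M06-2X/6-311+G(d,p)//B3LYP-D3(BJ)/def2-SVP in the gas phase, in electronic energy, between the separate, relaxed molecules of the two sides. Set against B3LYP-D3(BJ)/def2-SVP, M06-2X/6-311+G(d,p)//B3LYP-D3(BJ)/def2-SVP raises the barrier, counted from the separated molecules, by 5.6 kcal/mol; both barriers are in electronic energy in the gas phase.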